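`CC[C:6](C)=[N+:9]=[N-:1].c1csc([C:5]#[CH:4])c1`

Student: When the diazo compound meets the thienyl alkyne, which bonds change, and how does the ring come into being along the path?

Start with the bonds. Two bonds have to be made: C6-C4 forms, and N1-C5 forms. No bond is broken outright. Now the structures. The diazo partner is `CC[C:6](C)=[N+:9]=[N-:1]`. Its carbon C6 carries an ethyl and a methyl group and is doubly bonded to N9, which bears the formal positive charge; the terminal nitrogen N1 bears the formal negative charge. The alkyne partner is `c1csc([C:5]#[CH:4])c1`. Here C5 is the carbon attached to the thiophene ring, and C4 is the terminal carbon with its hydrogen. The product is `CC[C@:6]1(C)[N:9]=[N:1][C:5](c2cccs2)=[CH:4]1`, a ring of five atoms in which C6 has become a carbon with four single bonds, joined to C4 on one side and to N9 on the other.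

The remaining changes can be read off the drawings as well. C6-N9 drops to a single bond. The triple bond C4-C5 is drawn as a double bond in the product. The three atoms C6, N9 and N1 of one partner and the two atoms C4 and C5 of the other make up the ring of five reacting atoms at the transition state.

That leaves several open questions. Does the path run through one stage or through several? Where on it does the transition state lie? How high is the climb? And how do the two new bonds stand at chosen points along the way?

Two conventions are needed for what comes next. On the bonds: by bond order is meant the Wiberg bond order in the IAO basis, by charge the IAO charge. On the energies: unless something else is named, an energy here is an electronic energy at B3LYP-D3(BJ)/def2-SVP in the gas phase, and a barrier is counted from the complex of the two partners.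

As for the shape of the path, the path has a single stage. Let us walk along it from the reactant end and watch the two gaps that have to close, the one between C6 and C4 and the one between N1 and C5. A point on the reactant side of the top is a good place to look: 25% into the stretch of the path in which the bonds change, the electronic energy at B3LYP-D3(BJ)/def2-SVP in the gas phase stands at 14.5 kcal/mol above the complex of the two partners; C6-C4 is 2.27 Å long (bond order 0.24), N1-C5 is 2.49 Å long (0.17).

Where is the top itself? In the calculation, the transition state lies at 29% of the stretch of the path in which the bonds change, and judged by how far the bond changes have come, the transition state is early. The climb to it is a barrier in electronic energy above the complex of the two partners at B3LYP-D3(BJ)/def2-SVP in the gas phase that comes to 14.6 kcal/mol. A second level on the same geometry yields a barrier in electronic energy above the complex of the two partners at ωB97M-V/def2-TZVP//B3LYP-D3(BJ)/def2-SVP in the gas phase that comes to 16.0 kcal/mol.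

Beyond the top, keep your eye on the same two distances and their bond orders, and note where the energy stands relative to the complex. The point to read lies near the middle of the stretch: 52% into the stretch of the path in which the bonds change, the electronic energy at B3LYP-D3(BJ)/def2-SVP in the gas phase stands at 4.8 kcal/mol above the complex of the two partners; C6-C4 is 1.91 Å long (bond order 0.68), N1-C5 is 2.21 Å long (0.49).

You also asked how each new bond comes along. Each bond has its own mark on the path. For the carbon-carbon bond, C6-C4 reaches half of its change at 41% of the stretch of the path in which the bonds change. For the nitrogen-carbon bond, N1-C5 reaches half of its change at 55% of that stretch.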